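Start with what stands on and next to the reacting atoms in `COC(OC)[C:8]([CH:3]=[CH2:1])=[N+:2]=[N-:5]>>COC(OC)[C:8]1=[CH:3][CH2:1][N:5]=[N:2]1`: C8 carries a dimethoxymethyl group, the vinyl group made of C3 and C1, and the diazo unit made of N2 and N5. The step drawn here, read from left to right, is a 1,5-electrocyclisation of a vinyldiazo compound to a 3H-pyrazole.

What stands at the two ends of this chain? You find C1 at one end, a terminal methylene carbon with two hydrogens, joined by a double bond to C3, which bears one hydrogen. At the other end you find N5, the terminal nitrogen of the diazo unit, with a formal negative charge. N2 stands between N5 and C8 and carries the formal positive charge. Read along the chain and you pass five atoms in turn: C1, C3, C8, N2 and N5.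

Which two atoms have to meet? C1 and N5, the two ends. C1-N5 forms as the one new bond of the step. And what becomes of the vinyl double bond? C1-C3 drops to a single bond, and C3-C8 rises to a double bond, while C8-N2 drops to a single bond. What about the dimethoxymethyl group? You can leave it aside as a spectator in the drawing: its carbon keeps one hydrogen and two methoxy groups, and it stays attached to C8. No bond to hydrogen changes anywhere in the drawing.

So what is new in `COC(OC)C1=CCN=N1`? It has a five-membered ring of three carbons and two nitrogens, and it carries no formal charges.

Electronic energies in the gas phase, barriers from the reactant at its lowest located minimum; both levels on geometries from B3LYP-D3(BJ)/def2-SVP. At B3LYP-D3(BJ)/def2-SVP this step's barrier is 24.9 kcal/mol, at B3LYP-D3(BJ)/def2-TZVP 24.6 kcal/mol: a move by -0.3 kcal/mol. Eight of ten of the 54 steps of its class computed alike show a move between -0.8 kcal/mol and +0.2 kcal/mol, with a median of 0.0 kcal/mol: this step lies inside that span. Between B3LYP-D3(BJ)/def2-SVP and B3LYP-D3(BJ)/def2-TZVP the class's median move is small, 0.0 kcal/mol: on a next step of this class computed alike it is the allowance that counts: 0.8 kcal/mol around the barrier at B3LYP-D3(BJ)/def2-SVP with the median added, as in eight of ten or more of these steps. On this step itself 24.9 kcal/mol with the median added gives 24.9 kcal/mol, 0.3 kcal/mol from the 24.6 kcal/mol at B3LYP-D3(BJ)/def2-TZVP: within that allowance; with nothing added the two barriers lie 0.3 kcal/mol apart; this step is itself among the 54 steps counted.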